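The reaction as drawn is `n12c([c:2]([Cl:3])nc1C1CC1)[C@H](CCc1cccc(c1)C(F)(F)F)N(CC2)[C@@H](C(NC)=O)c1ccccc1.C(CC)[NH2:5]>>FC(c1cccc(CC[C@H]2c3[c:2](nc(C4CC4)n3CCN2[C@H](c2ccccc2)C(NC)=O)[NH2+:5]CCC)c1)(F)F.[Cl-:3]`. C2 carries Cl3 and belongs to a five-membered ring with two nitrogens. One ring neighbour of C2 is a nitrogen, which is bonded in turn to the ring carbon bearing the cyclopropyl group. The other neighbour is a carbon shared with a six-membered ring. Next to that shared carbon stands a ring carbon with a two-carbon chain, and this chain ends in a benzene ring with a trifluoromethyl group. N5 carries a propyl group and two hydrogens.

Which bonds change? C2-N5 forms and C2-Cl3 breaks. On the right, N5 bears a formal positive charge and Cl3 stands alone as an anion. In kind, the step is an attack of a neutral amine on a heteroaryl carbon that carries chlorine.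

How high does the barrier lie, and does that question have one answer?

For the energies, the zero is the isolated molecules, with gas-phase electronic energy, unless noted. OrbMol v2 (a neural network potential) yielded both geometries and energies. The calculation yields a 36.4 kcal/mol barrier, in electronic energy, above the isolated molecules. The barrier comes from one initial conformer.

What does the same saddle point look like in another kind of energy? The barrier from the isolated molecules climbs by 14.7 kcal/mol as free energy (Grimme's treatment of low modes, 1 atm and 298 K) is used instead of electronic energy. The treatment of low modes after Grimme places the entropy of each vibration between that of a harmonic oscillator and that of a free rotor, the softer vibrations lying closer to the rotor, while zero-point energy and enthalpy stay harmonic. The step then shows a 51.1 kcal/mol barrier, in free energy, above the isolated molecules.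

From where is the barrier counted? The two reactants can be taken apart from each other, or as the pair that they form. The electronic barrier is 7.6 kcal/mol higher from the complex of both partners than from the separate molecules. The second count comes to a 44.0 kcal/mol barrier, in electronic energy, above the partners' complex. Its free-energy counterpart is a 45.2 kcal/mol barrier, in free energy, above the partners' complex.

Where does the step lead? This step has a reaction energy of -14.7 kcal/mol, in electronic energy, between the minima at either end, the products staying together as an ion pair (counted from the reactants' complex, not from the isolated molecules). The potential stands in for ωB97M-V with def2-TZVPD. The energy of the saddle point was lowered by three tenths of a kcal/mol, a shift fitted to DFT on steps of this kind.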